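The reactant of the hydrogen member, `C/[N:5]=[CH:1]/[CH:2]=[C:6](/C)[O:4][C:3](C)=O`, carries a methyl group on N5 and a hydrogen on C1. On C6 it has a methyl group and the oxygen O4, which holds the acetyl group through its carbonyl carbon C3. The other member, `C/[N:5]=[C:1](/[CH:2]=[C:6](/C)[O:4][C:3](C)=O)C1OCCO1`, is the same molecule with an acetal ring in place of the hydrogen on C1. In the step the acetyl group moves from oxygen to nitrogen: N5-C3 forms and O4-C3 breaks. The varied group does not sit on either of these two bonds. It stands on C1, which is bonded directly to N5, the atom that receives the acetyl group.

From these structures the forecaster reasoned that an acetal carbon with two oxygens would withdraw electron density from N5. It expected this to disfavour the iminium-like character that would grow at N5 and C1 during the transfer. The forecaster also expected the ring to be pressed against the methyl group on nitrogen and the incoming acetyl group. Both effects were expected to point the same way. The forecaster concluded that the hydrogen member would have the lower barrier, and it guessed a figure for the gap.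

Energies are given in electronic energy at ωB97M-V/def2-TZVP//B3LYP-D3(BJ)/def2-SVP in the gas phase, unless something else is named, and a barrier is counted from the reactant at its lowest located minimum. The blind forecast that the hydrogen member would have the lower barrier does not hold: the barrier in electronic energy above the reactant at its lowest located minimum at ωB97M-V/def2-TZVP//B3LYP-D3(BJ)/def2-SVP in the gas phase for the hydrogen member, 10.7 kcal/mol, is higher than that for the 1,3-dioxolan-2-yl member, 8.6 kcal/mol. As for the gap, the blind forecast of 2.0 kcal/mol for the gap by which the hydrogen member would lie below the other, both barriers taken in electronic energy above the reactant at its lowest located minimum at ωB97M-V/def2-TZVP//B3LYP-D3(BJ)/def2-SVP in the gas phase, came out 4.1 kcal/mol too large. The barrier in electronic energy above the reactant at its lowest located minimum at ωB97M-V/def2-TZVP//B3LYP-D3(BJ)/def2-SVP in the gas phase of the 1,3-dioxolan-2-yl member lies 2.1 kcal/mol below that of the hydrogen member.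

Each member's transition state can now be examined, and bond orders are Wiberg bond orders in the IAO basis and charges are IAO charges, at B3LYP-D3(BJ)/def2-SVP. The varied group stands beside N5, and the inspection begins with N5-C3, then takes O4-C3, then the charges on the three atoms that these bonds share. The two members are about the same in the N5-C3 distance, the O4-C3 distance, the charge on N5, the charge on O4 and the charge on C3, all at the transition state. The transition state is early in both members.

The step ends with the acetyl group on N5 and a ketone at C6. For this end point, the reaction energy in electronic energy between the separate, relaxed molecules of the two sides at ωB97M-V/def2-TZVP//B3LYP-D3(BJ)/def2-SVP in the gas phase for the hydrogen member, -7.1 kcal/mol, is higher than that for the 1,3-dioxolan-2-yl member, -10.1 kcal/mol. The geometry optimisations yield barriers of their own, and the barrier in electronic energy above the reactant at its lowest located minimum at B3LYP-D3(BJ)/def2-SVP in the gas phase for the hydrogen member, 8.2 kcal/mol, is higher than that for the 1,3-dioxolan-2-yl member, 6.9 kcal/mol.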